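`C[CH:8]=[C:6]=O.CC(C)[CH:3]=[C:9]=O`

What changes when two ketenes join into a four-membered ring, if the group on C8 is an isopropyl group instead of a methyl group?

The single change is that group on C8. The methyl member starts from `CC=C=O`, the isopropyl member from `CC(C)C=C=O`, and each meets the same second ketene, `CC(C)C=C=O`, which has an isopropyl group on C3. Let us read the reaction of the methyl member atom by atom: `C[CH:8]=[C:6]=O.CC(C)[CH:3]=[C:9]=O>>CC(C)[C@@H:3]1[C:6](=O)[C@@H:8](C)[C:9]1=O`.

C8-C9 forms and C6-C3 forms, and the ring closes through C3, C6, C8 and C9. C8-C6 and C3-C9 each drop to a single bond. C6 and C9 keep their oxygens, and the two carbonyl groups end up opposite each other in the ring, as in `CC(C)[C@H]1C(=O)[C@H](C(C)C)C1=O`. The group we changed stands directly on a reacting atom, one that acquires a new bond.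

That leaves some open questions. What does the change do to the barrier? What does each transition state look like? Where does each reaction end?

Take the barrier to begin with, and first the ground rules for the energies: the level is ωB97M-V/def2-TZVP//B3LYP-D3(BJ)/def2-SVP in the gas phase and the energies are given in electronic energy, unless something else is named; a barrier is counted from the separated molecules. As computed, going from the isopropyl member to the methyl member raises the barrier in electronic energy above the separated molecules at ωB97M-V/def2-TZVP//B3LYP-D3(BJ)/def2-SVP in the gas phase by 1.7 kcal/mol, from 16.7 kcal/mol to 18.4 kcal/mol.

Now for the transition states. The changed group sits on C8, one end of C8-C9. The bond to ask about next is C8-C9, and then its partner in the ring closure, C6-C3: how long is each one? In the optimised structures, C8-C9 at the transition state of the methyl member, 1.71 Å, is shorter than C6-C3, 2.69 Å. The other saddle point can be set beside it: C6-C3 at the transition state of the isopropyl member, 2.70 Å, is longer than C8-C9, 1.70 Å.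

Distances are one measure, and bond orders are another: by bond order is meant the Wiberg bond order in the IAO basis, at B3LYP-D3(BJ)/def2-SVP. How far has each new bond come? At the transition state of the methyl member, C8-C9 is further along than C6-C3. Likewise, at the transition state of the isopropyl member, C8-C9 is further along than C6-C3. As for the position on the path, the transition state is central in both members. Putting the two saddle points next to each other, the two members are about the same in the C8-C9 distance, the C6-C3 distance, the mean share of their change in bond order that the two forming bonds have made and the synchronicity, all at the transition state.

Where does the step end? In the calculation, the reaction energy in electronic energy between the separate, relaxed molecules of the two sides at ωB97M-V/def2-TZVP//B3LYP-D3(BJ)/def2-SVP in the gas phase for the isopropyl member, -30.4 kcal/mol, and that for the methyl member, -29.8 kcal/mol, are about the same.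

One comparison remains for you to weigh, taken from the energies of the geometry optimisation itself: there, the barrier in electronic energy above the separated molecules at B3LYP-D3(BJ)/def2-SVP in the gas phase for the methyl member, 14.6 kcal/mol, is higher than that for the isopropyl member, 12.8 kcal/mol.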